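We begin at the reactant end of the path, where every bond of the ring is still in place. Here is the step on our board: `COCc1ccc(-[c:3]2[n:6][n:4][n:1](C)[n:5]2)cc1>>COCc1ccc([C:3]#[N+:5][N-:1]C)cc1.[N:6]#[N:4]`. The step drawn here, read from left to right, is a loss of dinitrogen from a 2,5-disubstituted tetrazole to a nitrile imine.

Let us walk round the ring on the left. It has five members: C3 and four nitrogens. C3 is bonded to N6 and N5, N6 to N4, N4 to N1, and N1 back to N5. N5 is thus the ring nitrogen between C3 and N1, while N6 and N4 are the neighbouring pair on the other side. Outside the ring, C3 carries the benzene ring, whose para position holds the methoxymethyl group, and N1 carries the methyl group. No formal charges are drawn on the reactant.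

On the right stand two species. One is dinitrogen, made of N4 and N6. The other is an open chain in which C3 is triple-bonded to N5 and N5 is joined to N1, with a positive formal charge on N5 and a negative one on N1. The methyl group stays on N1 and the benzene ring stays on C3. Two bonds break, C3-N6 and N1-N4. The pairs C3 and N5, and N4 and N6, are bonded on both sides of the arrow, and on the right each pair is drawn with a triple bond. The ring therefore opens at two places, and two of its atoms leave as one molecule.

Now we need energies. What follows is electronic energy at B3LYP-D3(BJ)/def2-SVP in the gas phase wherever nothing else is named, with each barrier counted from the minimum at the reactant end of the path. By bond order is meant the Wiberg bond order in the IAO basis. The path has a single stage.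

The atoms to look at are C3, N6, N1 and N4: 24% into the stretch of the path in which the bonds change, the electronic energy at B3LYP-D3(BJ)/def2-SVP in the gas phase stands at 28.6 kcal/mol above the minimum at the reactant end of the path; C3-N6 is 1.41 Å long (bond order 1.12), N1-N4 is 1.79 Å long (0.77).

Where does the transition state lie? The transition state comes at 56% of the stretch of the path in which the bonds change. Judged by how far the bond changes have come, the transition state is late.

We return to the same four atoms, C3, N6, N1 and N4, at that saddle point: 56% into the stretch of the path in which the bonds change, the electronic energy at B3LYP-D3(BJ)/def2-SVP in the gas phase stands at 44.0 kcal/mol above the minimum at the reactant end of the path; C3-N6 is 1.83 Å long (bond order 0.50), N1-N4 is 2.15 Å long (0.34). The point at 56% of that stretch is not the path's end: its energy stands 18.8 kcal/mol above the minimum at the product end of the path. The step as drawn comes with a 25.2 kcal/mol reaction energy in electronic energy between the minima at the two ends of the path at B3LYP-D3(BJ)/def2-SVP in the gas phase.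

How high is the barrier of this step? The calculation gives a barrier of 44.0 kcal/mol in electronic energy above the minimum at the reactant end of the path at B3LYP-D3(BJ)/def2-SVP in the gas phase, and beside it stands a barrier of 51.7 kcal/mol in electronic energy above the minimum at the reactant end of the path at ωB97M-V/def2-TZVP//B3LYP-D3(BJ)/def2-SVP in the gas phase.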